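`C[S@:1]([CH2:3][CH3:2])=[N:4]S(=O)(=O)c1ccc(Cl)cc1`

Which bonds have to be made and broken among H2, N4, S1, C3 and C2 in `C[S@:1]([CH2:3][CH3:2])=[N:4]S(=O)(=O)c1ccc(Cl)cc1>>[CH2:2]=[CH2:3].C[S:1][NH:4]S(=O)(=O)c1ccc(Cl)cc1`?

As drawn, from left to right, this step is a syn elimination of a sulfilimine over five centres, the nitrogen taking the beta hydrogen, giving an alkene and a sulfenamide.

H2-N4 is the one bond that forms. H2-C2 and C3-S1 break. C2-C3 rises to a double bond, and these two carbons make up the ethene on the product side.

What stands at sulfur? In the reactant S1 carries three groups: a methyl group, the two-carbon chain through C3, and N4, to which it is drawn with a double bond. S1 is drawn as a stereocentre there. In the sulfenamide S1 has two neighbours, the methyl carbon and N4, and the sulfur-nitrogen bond is drawn single.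

What stands at the two carbons of the chain? C3 is a methylene carbon joined to S1 and C2. C2 is the end of the chain, a methyl carbon holding three hydrogens, one of them H2. Each carbon of ethene carries two hydrogens.

What stands at nitrogen? In the reactant N4 has two neighbours, S1 and the sulfur of a sulfonyl group, and carries no hydrogen. That sulfonyl group bears a benzene ring with a chlorine para to it. In the sulfenamide N4 has three neighbours: S1, the sulfonyl sulfur and the former H2.

Every barrier here is an electronic energy at B3LYP-D3(BJ)/def2-SVP; the structures are the gas-phase ones throughout, and a solvent model is laid on them in single-point calculations; as its zero a barrier has the reactant at its lowest located minimum. For this step the calculation gives a barrier of 23.0 kcal/mol in the gas phase and of 28.0 kcal/mol in a conductor-like polarizable continuum model of acetonitrile: a change of +5.0 kcal/mol. Looking at all 75 counted steps of this class, the shifts centre on a median of +3.2 kcal/mol, with eight of ten inside +1.2 kcal/mol to +4.6 kcal/mol; this step belongs to those counted and lies above that span. When a further step of the class is taken up, add 3.2 kcal/mol to its barrier in the gas phase to estimate the one in the conductor-like model of acetonitrile, the margin being 2.0 kcal/mol, the span's greatest distance from the median; such a margin leaves the continuum model's own error aside; the margin of this class is larger than half of its median shift (2.0 kcal/mol against 3.2 kcal/mol): in eight of ten counted steps the barrier shifts the same way, by +1.2 kcal/mol at one end and +4.6 kcal/mol at the other. Worked through for this step, 23.0 kcal/mol plus 3.2 kcal/mol equals 26.2 kcal/mol; the calculation in the conductor-like model of acetonitrile gives 28.0 kcal/mol; the two lie 1.8 kcal/mol apart, inside the margin; with nothing added the gap would be 5.0 kcal/mol; a step past the span's end nearer the median may still be inside the margin, which goes by the longer side. B3LYP-D3(BJ)/def2-SVP puts this step's gas-phase barrier too low: on the same geometries ωB97M-V/def2-TZVP gives 35.4 kcal/mol.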